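We draw `F[c:5]1ccc[c:2]([F:3])[c:4]1-[c:1]1[n:6]c2ccccn2[c:7]1NC1CCCCC1`, case A, and start at the far end, on its cyclohexane ring. From there we step across the amine nitrogen onto C7 of an imidazole ring that shares a bond with a pyridine ring, then along C7-C1 to C1, where the bond C4-C1 carries a phenyl ring. That bond is our axis. Around C4-C1 of case A, C7 bears a nitrogen substituent, N6 is bare, C2 bears a fluorine and C5 bears a fluorine. OrbMol v2, a neural network potential, gave the numbers.

Next we draw `C=CC(=O)N1C[C@@H]2CCOc3c4c(ncnc4[c:9](F)[c:11](-[c:8]4[c:10]([F:13])ccc[c:15]4O)[c:14]3[Cl:12])N2C[C@H]1C`, case B, and enter at the acrylamide end. The amide nitrogen sits in a piperazine ring with a methyl group, and the other nitrogen of that ring lands on the pyrimidine half of a quinazoline. An ethylene chain and an ether oxygen tie the piperazine to the benzene half of the quinazoline, closing an extra ring. Along that benzene half we walk to C11, and the bond C11-C8 carries a phenol ring. Around C11-C8 of case B, C14 bears a chlorine, C9 bears a fluorine, C15 bears a hydroxy group and C10 bears a fluorine.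

Then we draw `Nc1ncncc1-c1cc[n:18][c:17]2c1c[n:22][n:20]2-[c:16]1[c:21](F)cc(F)c[c:23]1[F:19]`, case C, starting from the amino group on its pyrimidine ring. That ring hangs on the pyridine half of a fused pyrazolopyridine, and we cross the fusion through C17 to N20 of the pyrazole half. The bond N20-C16 joins a fluorinated phenyl ring, with a further fluorine opposite C16. Of the four atoms beside the axis of case C, C17 belongs to a fused ring, N22 is bare, C21 bears a fluorine and C23 bears a fluorine. We keep the labels on the board and follow the neighbours of each axis edge by edge. In each the step is a biaryl-type turn through the plane.

How do the barriers of these axes rank? One saddle point was located for each molecule, and no further one was sought.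

We now carry each axis through its turn, starting with the phenyl ring of case A. Going through the plane brings C2 of case A past N6 and C5 past C7. At the saddle point the twist about C4-C1 of case A comes to 7°; it is about 50° before the turn and about 55° after the turn. On the edge where C2 of case A faces N6, the closest contact at the saddle point is F3···N6 at 2.56 Å. The scale is gas-phase electronic energy, and a barrier counts from the start. On the board we write a climb of 7.9 kcal/mol to the saddle point for case A. 0.0 kcal/mol parts the two ends of case A, which count as level.

The phenol ring swings next. At the saddle point C14 of case B faces C10 and C9 faces C15. The twist about C11-C8 of case B goes from about 70° before the turn to 6° at the saddle point and to about 70° after the turn. At the saddle point, where C14 of case B meets C10, Cl12···F13 is down to 2.59 Å. The calculation then gives a climb of 38.0 kcal/mol to the saddle point for case B. Start and end of case B differ by 0.3 kcal/mol and count as level.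

Last comes the fluorinated ring on N20. Going through the plane brings C17 of case C past C23 and N22 past C21. Before the turn the twist about N20-C16 of case C is about 70°, at the saddle point 1°, after the turn about 70°. On the edge where C17 of case C faces C23, the closest contact at the saddle point is N18···F19 at 2.52 Å. The two minima of case C lie 0.1 kcal/mol apart, too little to call one the lower. We close the column with a barrier of 14.9 kcal/mol for case C. Each barrier comes from one starting conformer only.

We set the climbs side by side on the board. From the lowest barrier to the highest the order is case A, case C, case B. We look again at the drawings, from the acrylamide to the amino group to the cyclohexane ring. The molecules differ far from the axis too, and the barriers include those differences. A line about the numbers goes at the foot of the board. The potential learned from ωB97M-V/def2-TZVPD.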